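`Fc1ccc([C:6](=[O:9])[SiH3:2])cc1>>Fc1ccc([C:6][O:9][SiH3:2])cc1`

`c1coc([C:6](=[O:9])[SiH3:2])n1>>c1coc([C:6][O:9][SiH3:2])n1`

Each of the two reactions drawn here, read from left to right, is a 1,2-shift of silicon from carbon to oxygen in an acylsilane.

What stays the same in both reactions is the reacting core. Each molecule has a carbonyl carbon, C6, joined by a double bond to the oxygen O9 and by a single bond to the silicon atom Si2, which carries three hydrogens. The third bond from C6 goes to a ring. In both reactions Si2-O9 forms and Si2-C6 breaks, and C6-O9 drops to a single bond. Si2 keeps its three hydrogens throughout.

The one group changed from one member to the other is this ring. The 4-fluorophenyl member carries a six-membered ring of carbon atoms, with fluorine at the position opposite the point of attachment. The oxazol-2-yl member carries a five-membered ring of three carbons, one oxygen and one nitrogen, attached through the carbon that lies between the oxygen and the nitrogen. In each member the group sits directly on C6, an atom that loses a bond, and none of the group's own atoms gains or loses a bond. Each product is a carbene: C6 is bound only to O9 and to the ring, and O9 bridges C6 and Si2.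

Both kinds of energy rest on the geometries computed at B3LYP-D3(BJ)/def2-SVP, and the harmonic frequencies are computed there too; the zero of both barriers is the reactant at its lowest located minimum; which barrier is the lower is said only for gaps over 1.0 kcal/mol; the numbers compared are barriers at B3LYP-D3(BJ)/def2-SVP in the gas phase; zero-point-corrected means that the zero-point energy of the harmonic vibrations is added to the electronic energy. In electronic energy the barrier is 34.6 kcal/mol for the 4-fluorophenyl member and 39.4 kcal/mol for the oxazol-2-yl member; between the two lies a gap of 4.8 kcal/mol, the 4-fluorophenyl member being the lower. In the zero-point-corrected energy one finds a barrier of 34.3 kcal/mol for the 4-fluorophenyl member and of 38.8 kcal/mol for the oxazol-2-yl member: the two lie 4.5 kcal/mol apart, and the 4-fluorophenyl member has the lower barrier. From electronic energy to the zero-point-corrected energy the 4-fluorophenyl member's barrier moves by -0.3 kcal/mol and the oxazol-2-yl member's by -0.6 kcal/mol: the gap (the oxazol-2-yl member's barrier less the 4-fluorophenyl member's) goes from +4.8 kcal/mol to +4.5 kcal/mol and so moves by 0.3 kcal/mol. Across 98 counted pairs of 80 reactions in this class, the median size of a barrier's move is 1.0 kcal/mol, that of a gap's move 0.1 kcal/mol; 0.2 kcal/mol or less holds for eight of ten gaps; counted over the 60 pairs whose gap is called in electronic energy: the same order in the zero-point-corrected energy in 59, the other order in none, too close to call in 1; this pair is one of those counted. With a further pair of the class in view, the estimate of the gap in the zero-point-corrected energy is the gap in electronic energy, to within 0.2 kcal/mol in eight cases of ten; a barrier by itself moves by 1.0 kcal/mol in the median, at least twice as far as a gap (0.1 kcal/mol); these numbers are on the change of the kind of energy alone, not on how true the harmonic treatment is. Worked on this pair: a move of 0.3 kcal/mol, beyond the 0.2 kcal/mol that eight of ten keep; the 4-fluorophenyl member has the lower barrier in electronic energy and in the zero-point-corrected energy alike: the order holds.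

How often such an estimate holds was counted on some computed cases of the class; for further cases it may hold less often.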